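How high is the barrier to this step? Start with the structures, as drawn: `c12c(cccc1)scc2Oc1ccc(cc1)[CH:5]=[O:6].CN1[C:4]SC(=C1C)C.CO>>[c:4]1([n+](c(c(s1)C)C)C)[C@H:5]([O-:6])c1ccc(Oc2csc3ccccc32)cc1.CO`. The change drawn is an addition of an N-heterocyclic carbene to an aldehyde, with methanol beside the oxygen.

What can you read off the left side? C4 is the carbene carbon of the trimethylthiazolylidene. It sits in a five-membered ring between the sulfur and a nitrogen, and that nitrogen carries a methyl group. The two remaining ring carbons each carry a methyl group too. C5 is the aldehyde carbon of the substrate. It holds O6, one hydrogen and a benzene ring, and the opposite position of that ring carries the ether oxygen.

And what must change? C5-C4 forms, and O6-C5 becomes single. In the product, O6 bears a formal negative charge and the ring nitrogen a formal positive one. The methanol is drawn unchanged on both sides.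

One note for what comes: GFN2-xTB yielded the bond orders, of Wiberg's kind. Now you can put the open questions. How long is the new bond at the saddle point, and how far has each bond changed there? The optimised structure has C5-C4 measuring 2.05 Å at the transition state and a C5-C4 bond order of 0.38. And the carbonyl bond? There you find an O6-C5 bond order of 1.56. What about the new bond in the product? The calculation places C5-C4 at 1.54 Å in the path's last minimum.

Now for the energies. A neural network potential named OrbMol v2 produced both geometries and energies. The potential stands in for ωB97M-V/def2-TZVPD. A small network taught on like steps at the potential's target DFT level adjusted the electronic energies and left the geometries unchanged. For the numbers below, gas-phase electronic energy is meant, counted from the path's first minimum; at the reactant end the molecules form a single complex.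

So how high is it? The computation finds a 6.9 kcal/mol barrier for this step. And where does the step come out? You get a -2.1 kcal/mol reaction energy between the minima at either end, with the products together as one complex. Only one starting arrangement and conformer of the partners was followed. Not drawn is a hydrogen bond at all three points, from a hydroxyl hydrogen of the methanol to O6.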